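Student: When both hydrogens leave one ring carbon as dihydrogen, where on the path does the transition state sit, and how high is it?

Start with what the drawing shows. The reactant `O=C1[C@@H](O)C[NH:2][CH2:5]1` is a ring of five atoms. C5 is a methylene carbon that carries H5a and H5b. On one side C5 is bonded to the ring nitrogen N2, which bears a hydrogen of its own. On the other side it is bonded to the carbonyl carbon of the ketone. Beyond the carbonyl carbon sits the stereocentre with the hydroxyl group, and one further methylene carbon leads back to N2. In the whole reaction, `O=C1[C@@H](O)C[NH:2][CH2:5]1>>[H][H].[O-]C1=[C+:5][NH:2]C[C@@H]1O`, C5-H5a breaks, C5-H5b breaks, and H5a-H5b forms. The three reacting atoms C5, H5a and H5b make up a ring of three atoms at the transition state. The products are `[H][H]` and `[O-]C1=[C+:5][NH:2]C[C@@H]1O`, where C5 keeps only its two ring neighbours and is drawn with a positive charge, while the former carbonyl oxygen is drawn with a negative one.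

What would one expect from the structures alone? The forecaster reasoned that two carbon-hydrogen bonds must be given up while the bond between the hydrogens would be only partly there in return. It expected a costly step for that reason, and it thought that the neighbouring nitrogen and carbonyl group should ease the cost somewhat. The forecaster expected the bonds to carbon to stretch as the hydrogens swing toward one another, so that C5-H5a would change before H5a-H5b. The forecaster judged the step to run against the energy, so the transition state should look like the products and lie late. It expected no intermediate and no hidden second phase, just one stage through one transition state.

Now walk along the path. Two conventions come beforehand: energies are given in electronic energy at B3LYP-D3(BJ)/def2-SVP in the gas phase, unless something else is named, and a barrier is counted from the minimum at the reactant end of the path, and the bond orders are of Wiberg's kind, in the IAO basis.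

Look at the start of the stretch, and there at the two bonds from C5 to its hydrogens side by side and at the distance between H5a and H5b. The calculation finds that 1% into the stretch of the path in which the bonds change, the electronic energy at B3LYP-D3(BJ)/def2-SVP in the gas phase stands at 27.4 kcal/mol above the minimum at the reactant end of the path; H5a-H5b is 1.68 Å long (bond order 0.00), C5-H5a is 1.09 Å long (0.93), C5-H5b is 1.33 Å long (0.77).

Next, go to the middle of the stretch and put the same three questions to the triangle of C5, H5a and H5b. There, 51% into that stretch the energy stands at 78.1 kcal/mol; H5a-H5b is 0.96 Å long (bond order 0.42), C5-H5a is 1.28 Å long (0.53), C5-H5b is 1.91 Å long (0.36).

Where is the top? By the calculation, the transition state comes at 49% of the stretch of the path in which the bonds change. On that placement, the blind forecast that the transition state would be late does not hold: judged by how far the bond changes have come, the transition state is central.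

How do the three bonds stand relative to one another at the top? The calculation says that C5-H5b is further along than C5-H5a at the transition state, and that C5-H5a and H5a-H5b are about equally far along at the transition state. On the sequence along the path, the blind forecast that C5-H5a would change before H5a-H5b along the path stays open: the calculation does not settle it. On the number of phases, the forecast that the path would run in one stage holds: along the path the bonds change in one stage.

Finally, the height. For the path itself the calculation gives a 78.2 kcal/mol barrier in electronic energy above the minimum at the reactant end of the path at B3LYP-D3(BJ)/def2-SVP in the gas phase. On the same geometries the second level gives an 85.5 kcal/mol barrier in electronic energy above the minimum at the reactant end of the path at ωB97M-V/def2-TZVP//B3LYP-D3(BJ)/def2-SVP in the gas phase. On the height, the blind forecast of 80.0 kcal/mol for the barrier in electronic energy above the minimum at the reactant end of the path at B3LYP-D3(BJ)/def2-SVP in the gas phase came out 1.8 kcal/mol too high, which counts as a hit.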